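`[H]/N=[CH:1]\[C:9](N)=O.N[NH2:7]`

What happens to the atoms of this step, and how high is its barrier?

Start with the ring of four reacting atoms at the saddle point, C9, C1, N7 and H7, and with the reaction that contains them: `[H]/N=[CH:1]\[C:9](N)=O.N[NH2:7]>>N[CH:9]=O.[H]/N=[CH:1]\[NH:7]N`. In this step, as in every member of its class, a carbon-hydrogen bond forms, a carbon-nitrogen bond forms, a carbon-carbon bond breaks and a hydrogen-nitrogen bond breaks; the members are steps that start from two molecules, all from a public data set and recomputed here. The class takes in which changing bonds share an atom and leaves out all else in a structure; in size the members go up to 10 non-hydrogen atoms.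

Now take the two molecules in turn. In `[H]/N=[CH:1]\[C:9](N)=O`, C1 carries one hydrogen and a double bond to a nitrogen that bears a hydrogen of its own. Its neighbour C9 is the carbonyl carbon of a primary amide, with a doubly bonded oxygen and an amino group. The partner `N[NH2:7]` is hydrazine, two nitrogens joined by a single bond, each with two hydrogens. N7 is one of these nitrogens, H7 is one of the hydrogens on it, and the other nitrogen stands on N7 as an amino group. Four bonds change, two forming and two breaking. C9-C1 breaks and C9-H7 forms at the carbonyl carbon. N7-H7 breaks and C1-N7 forms at the hydrazine nitrogen. In `N[CH:9]=O`, C9 bears the former H7 along with its oxygen and amino group. In `[H]/N=[CH:1]\[NH:7]N`, C1 bears N7 along with its hydrogen and its doubly bonded nitrogen.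

B3LYP-D3(BJ)/def2-SVP, gas phase, for energies, geometries and harmonic frequencies alike; in this class two molecules meet at the saddle point, and both barriers count from the separated molecules. Vibrations keep half a quantum each even at absolute zero: the zero-point energy; its change on the way to the saddle point goes into the barrier. -0.2 kcal/mol: that is the correction of this step, whose barrier is 56.2 kcal/mol in electronic energy and 56.0 kcal/mol with zero-point energy. Among 88 steps of this class the correction runs from -2.9 kcal/mol to -0.5 kcal/mol in four cases of five, with -1.9 kcal/mol as its median; the step told here lies over that range. On a further step of the class take 1.9 kcal/mol off the electronic barrier and keep a margin of 1.4 kcal/mol: that held in at least four of five counted steps. For this step the median correction gives 54.3 kcal/mol, the computed barrier 56.0 kcal/mol: a gap of 1.7 kcal/mol, outside the margin.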